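Which bonds change in the step `C[C:8]#[N+:9][S-:2].C[C:7](C)=[CH:4]c1ccco1>>C[C:8]1=[N:9][S:2][C:7](C)(C)[C@H:4]1c1ccco1`, and how high is its barrier?

Two bonds have to be made, C8-C4 and S2-C7, and no bond has to be broken outright: the other drawn changes are losses of bond order, with C8-N9 going from triple to double and C4-C7 dropping to a single bond. The left partner is a nitrile sulfide, with a methyl group on C8, a triple bond from C8 to N9, and S2 on N9; N9 bears a formal positive charge and S2 a formal negative charge. The right partner is an alkene whose C7 bears two methyl groups and whose C4 bears one hydrogen and a furan ring, joined through the ring carbon next to the oxygen. The chain C8, N9, S2 takes up new bonds at its two ends, and the two alkene carbons are the atoms that receive them. C8 bonds to C4, the carbon with the furan ring, and S2 bonds to C7, the carbon with the two methyl groups. The product is a five-membered ring whose atoms run C8, N9, S2, C7, C4 and back to C8. In that ring C8 keeps its methyl group and holds a double bond to N9, N9 and S2 are joined by a single bond, C7 is a quaternary carbon, and C4 carries the hydrogen and the furan ring and is a stereocentre. The product as drawn bears no formal charges. The furan ring carries no labelled atom and stands unchanged on both sides of the arrow. The calculation describes this change by one saddle point with a minimum on either side, and what remains is the height of that saddle point.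

Each number in a solvent rests on single points at the gas-phase geometries, in electronic energy at B3LYP-D3(BJ)/def2-SVP, and is set against the gas phase; the barrier is counted from the complex of the two partners; up to 0.5 kcal/mol counts as about the same. The calculation gives a barrier of 17.6 kcal/mol in the gas phase. Acetonitrile raises the barrier by 1.2 kcal/mol in the conductor-like model and raises it by 1.7 kcal/mol in SMD. Toluene raises the barrier by 0.6 kcal/mol in the conductor-like model and raises it by 1.3 kcal/mol in SMD. Acetonitrile leaves the barrier 0.6 kcal/mol above where toluene leaves it, both in the conductor-like model. The charges are IAO charges. The labelled atoms are, as drawn, C8, N9 and S2 of the nitrile sulfide and C7 and C4 of the alkene, and at them C8-C4 and S2-C7 form as new bonds, C8-N9 goes from triple to double, and C4-C7 drops to a single bond. The labelled atoms bear about as much charge, whatever its sign, at the transition state as at the reactant end of the path. Take 100 steps computed alike whose labelled atoms bear about as much charge, signs aside, at the transition state: acetonitrile in the conductor-like model lowers the barrier in 48 of them, leaves it about the same in 35 and raises it in 17; this step is among the 17 with the higher barrier; in SMD acetonitrile raises this step's barrier.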